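Two bonds have to be made in `C[C:1](C)=[S+:5][O-:3].C[Si](C)(C)C[C:6]#[CH:7]>>C[Si](C)(C)C[C:6]1=[CH:7][C:1](C)(C)[S:5][O:3]1`: C1-C7 and O3-C6 form, and none breaks. C1-S5 drops to a single bond, C7-C6 drops from a triple to a double bond, and S5-O3 is drawn single on both sides. Read atom by atom, `C[C:1](C)=[S+:5][O-:3]` is a chain of three heavy atoms. C1 carries two methyl groups and a double bond to S5, S5 bears a formal positive charge, and O3, bound to S5, bears a formal negative charge. The two ends of this chain are C1 and O3, and these are the atoms that take up the new bonds. The other partner, `[CH:7]#[C:6]C[Si](C)(C)C`, holds a carbon-carbon triple bond at the end of its chain: C7 bears one hydrogen, and C6 bears a methylene group that carries the trimethylsilyl group. The labels fix the pairing: C7 meets C1, and C6 meets O3. So the methylene group and its silyl group end up on the carbon bound to O3, and the hydrogen ends up on the carbon bound to C1. The methyl groups on C1 and the trimethylsilyl group carry no changing bond. In `C[C:1]1(C)[CH:7]=[C:6](C[Si](C)(C)C)[O:3][S:5]1` the two formal charges are gone, and C6 and C7 close the chain of C1, S5 and O3 into a ring of five atoms. That ring holds one carbon-carbon double bond, between C6 and C7. C1 now has four single bonds, to its two methyl groups, to S5 and to C7, and S5 has two single bonds, one to C1 and one to O3. Both new bonds belong to the same step, and at its saddle point the reacting atoms form a ring of five atoms. How high is that saddle point?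

Energies are electronic, at B3LYP-D3(BJ)/def2-SVP; the barrier is counted from the complex of the two partners; each number in a solvent rests on single points at the gas-phase geometries and is set against the gas phase; 0.5 kcal/mol or less counts as about the same. The calculation finds a barrier of 22.2 kcal/mol in the gas phase. In the conductor-like model acetonitrile raises the barrier by 1.8 kcal/mol and toluene raises it by 1.0 kcal/mol. In SMD acetonitrile raises the barrier by 0.9 kcal/mol and toluene raises it by 0.2 kcal/mol: the second counts as about the same as in the gas phase. The two continuum models part most for acetonitrile: SMD gives a barrier 0.9 kcal/mol lower than the conductor-like model. By charge is meant the IAO charge. The labelled atoms are the dimethyl-substituted carbon C1, the sulfur S5 and the oxygen O3 of `C[C:1](C)=[S+:5][O-:3]`, and the triple-bonded carbons C6 and C7 of `[CH:7]#[C:6]C[Si](C)(C)C`: at them C1-C7 and O3-C6 form, C1-S5 drops to a single bond and C7-C6 drops to a double bond. Signs aside, the labelled atoms bear 0.27 e less charge at the transition state than at the reactant end of the path. In every 100 steps computed alike whose labelled atoms bear over 0.10 e less charge, signs aside, at the transition state, acetonitrile in the conductor-like model lowers the barrier in 31, raises it in 34 and leaves it about the same in 35: this step belongs to the 34 with the higher barrier; in SMD acetonitrile raises this step's barrier.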